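Which groups sit on the reacting atoms? In the three-atom partner `[CH:3]#[N+:5][NH-:4]`, C3 is a terminal carbon with one hydrogen, N5 is the central nitrogen with the formal positive charge, and N4 is the terminal nitrogen with one hydrogen and the formal negative charge. In the alkene `CO/[CH:1]=[CH:7]/C`, C1 bears the methoxy group and C7 the methyl group, on opposite sides of the double bond.

What has to happen? C3-C1 forms and N4-C7 forms, C3-N5 drops from a triple to a double bond, and C1-C7 drops to a single bond. The product `CO[C@@H]1C=NN[C@H]1C` is a ring of five atoms.

How high would the climb be, judged from the structures alone? The forecaster reasoned that this kind of charge-separated partner adds readily to an alkene. It thought that the natural pairing would join C3 to C7, so the orientation at hand should cost somewhat more than the best one. The forecaster expected a strongly downhill step, because two pi bonds would be traded for two sigma bonds and the charge separation would be relieved. It thought that the methoxy group would take a little of that release away.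

A convention comes before any energy: unless something else is named, an energy here is an electronic energy at ωB97M-V/def2-TZVP on geometries from B3LYP-D3(BJ)/def2-SVP in the gas phase, and a barrier is counted from the separated molecules.

How high is the saddle point? The calculation finds a 12.7 kcal/mol barrier in electronic energy above the separated molecules at ωB97M-V/def2-TZVP//B3LYP-D3(BJ)/def2-SVP in the gas phase. On this quantity, the blind forecast of 13.0 kcal/mol for the barrier in electronic energy above the separated molecules at ωB97M-V/def2-TZVP//B3LYP-D3(BJ)/def2-SVP in the gas phase came out 0.3 kcal/mol too high, which counts as a hit. The other side of the step lies at a reaction energy of -64.0 kcal/mol in electronic energy between the separate, relaxed molecules of the two sides at ωB97M-V/def2-TZVP//B3LYP-D3(BJ)/def2-SVP in the gas phase. The blind forecast of -52.0 kcal/mol for the reaction energy in electronic energy between the separate, relaxed molecules of the two sides at ωB97M-V/def2-TZVP//B3LYP-D3(BJ)/def2-SVP in the gas phase came out 12.0 kcal/mol too high.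

What does the kind of energy do to the same saddle point? With vibrations included, going from electronic energy to electronic energy with zero-point energy at B3LYP-D3(BJ)/def2-SVP in the gas phase moves the barrier, counted from the separated molecules, by 1.0 kcal/mol, which counts as about the same. As for the enthalpy, going from electronic energy to enthalpy at B3LYP-D3(BJ)/def2-SVP in the gas phase moves the barrier, counted from the separated molecules, by 0.4 kcal/mol, which counts as about the same. The free energy is another matter: going from electronic energy to free energy (harmonic, 1 atm) at B3LYP-D3(BJ)/def2-SVP in the gas phase raises the barrier, counted from the separated molecules, by 12.2 kcal/mol. With the low modes treated separately, the computed value is a 25.2 kcal/mol barrier in free energy (low modes after Grimme, 1 atm) above the separated molecules at ωB97M-V/def2-TZVP//B3LYP-D3(BJ)/def2-SVP in the gas phase.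

The standard state of a free energy names the concentration or pressure at which every species is counted, and for dissolved species the custom is one mole per litre. On that footing the result is a 23.3 kcal/mol barrier in free energy (low modes after Grimme, 1 M) above the separated molecules at ωB97M-V/def2-TZVP//B3LYP-D3(BJ)/def2-SVP in the gas phase.

What do other levels give on the same geometries? Side by side, the barrier in electronic energy above the separated molecules in the gas phase, always with the saddle point and the minima on both sides as optimised at B3LYP-D3(BJ)/def2-SVP, comes to 9.5 kcal/mol at B3LYP-D3(BJ)/def2-SVP, 14.0 kcal/mol at M06-2X/def2-TZVP, 12.5 kcal/mol at ωB97X-D/def2-SVP, 14.6 kcal/mol at ωB97X-D/def2-TZVP and 12.7 kcal/mol at ωB97M-V/def2-TZVP.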